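Question: for the rearrangement `C1CC1[C@@H:2]([C:3]#[CH:8])[O:5][CH:9]=[CH2:1]>>C1CC1[CH:2]=[C:3]=[CH:8][CH2:1][CH:9]=[O:5]`, how high is the barrier, how long are the two reacting bonds at the saddle point, and where on the way from reactant to product does the transition state lie?

The forecaster could see the drawn structures of `[CH:8]#[C:3][C@@H:2]([O:5][CH:9]=[CH2:1])C1CC1` and `[O:5]=[CH:9][CH2:1][CH:8]=[C:3]=[CH:2]C1CC1`, the list of bonds that change, the level and the medium. It could see no energy, no optimised geometry and no bond order. What the drawings show is quickly told. C2 carries a cyclopropyl ring, the alkyne carbon C3 and the ether oxygen O5. O5 is joined to the vinyl group made of C9 and C1. In the product, C1-C8 is a new bond and O5-C2 is lost. C9-O5 rises to a double bond, and C2-C3 rises to a double bond as well. C1-C9 drops to a single bond. The triple bond between C3 and C8 is drawn as a double bond afterwards, so an allene stands beside an aldehyde. The reacting atoms form a ring of six atoms at the transition state.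

The forecaster reasoned that the new carbonyl group would be the main payoff, and it thought that the allene would take back part of it. It expected an ether of this kind, lacking any activating group, to need a considerable climb. The forecaster argued that the linear alkyne would have to bend toward the vinyl end, which should add to the cost. It also reasoned that the cyclopropyl group on C2 should support positive character arising there as the oxygen departs, which would take something off the barrier again. For the geometry, the forecaster pictured the carbon-oxygen bond as clearly stretched, and it expected the new carbon-carbon contact to be still long. The forecaster judged the gain in energy to be moderate, so it concluded that the transition state would be central.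

Now the calculation, beginning with the geometry. The path has a single stage, and the saddle point carries a single imaginary frequency of 485i cm-1. The optimised structure there has C1-C8 at 2.31 Å at the transition state. On this distance, the forecast of 2.25 Å for C1-C8 is 0.06 Å shorter than the calculated value and counts as a hit. The ether bond starts as O5-C2 at 1.43 Å at the reactant end of the path, and the saddle point shows O5-C2 at 1.83 Å at the transition state. The forecast of 1.95 Å for O5-C2 is 0.12 Å longer than the calculated value and counts as a hit.

An energy needs its convention stated: the level is ωB97M-V/def2-TZVP//B3LYP-D3(BJ)/def2-SVP in the gas phase and the energies are given in electronic energy, unless something else is named; a barrier is counted from the reactant at its lowest located minimum. The climb from `C#C[C@@H](OC=C)C1CC1` comes out as a barrier of 30.0 kcal/mol in electronic energy above the reactant at its lowest located minimum at ωB97M-V/def2-TZVP//B3LYP-D3(BJ)/def2-SVP in the gas phase. For this height, the blind forecast of 29.0 kcal/mol for the barrier in electronic energy above the reactant at its lowest located minimum at ωB97M-V/def2-TZVP//B3LYP-D3(BJ)/def2-SVP in the gas phase lies 1.0 kcal/mol under the calculated value and counts as a hit. The step as a whole has a reaction energy of -22.5 kcal/mol in electronic energy between the separate, relaxed molecules of the two sides at ωB97M-V/def2-TZVP//B3LYP-D3(BJ)/def2-SVP in the gas phase.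

The remaining part of the question is the place of the transition state between the two ends. A word on the measure: bond orders are Wiberg bond orders in the IAO basis and charges are IAO charges, at B3LYP-D3(BJ)/def2-SVP. By this measure C1-C8 has covered 28% of the way to its product bond order at the transition state, and O5-C2 has covered 48% of the way to its product bond order. Among the four bonds of the ring that only change their order, the computed structure has C9-O5 with a bond order of 1.34 and C3-C8 with a bond order of 2.51. On average the two forming and breaking bonds stand at 38% of their change in bond order. As to the position, the blind forecast that the transition state would be central does not hold: the transition state is early.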